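`C1CC1[C:6]1=[CH:9][CH:4]=[CH:5][C@@H:8]1[SiH3:7]>>C1CC1[C:6]1([SiH3:7])[CH:8]=[CH:5][CH:4]=[CH:9]1`

`CO[C:6]1=[CH:9][CH:4]=[CH:5][C@@H:8]1[SiH3:7]>>CO[C:6]1([SiH3:7])[CH:9]=[CH:4][CH:5]=[CH:8]1`

Taken from left to right as drawn, the one reaction is a [1,5]-sigmatropic shift of a silyl group around a cyclopentadiene ring and so is the other.

The single change between the two structures is the group on C6: a cyclopropyl ring in the cyclopropyl member, a methoxy group in the methoxy member. On the left-hand side of each reaction stands a five-membered carbon ring with two ring double bonds, C6-C9 and C4-C5, and with the silyl group on C8, which also carries a hydrogen. On the right-hand side the silyl group stands on C6, which now bears both it and the varied group, and C8 keeps its hydrogen. In both members Si7-C6 forms and Si7-C8 breaks. C6-C9 and C4-C5 drop to single bonds; C8-C5 and C9-C4 rise to double bonds. On each side the varied group sits directly on C6, an atom whose bonds change, and next to C8, another such atom.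

The same structures, those optimised at B3LYP-D3(BJ)/def2-SVP, are used at both levels; for both members the reaction energy is taken between the reactant and the product, each at its lowest located minimum, right-hand side less left-hand side; which member has the lower, that is the more negative, reaction energy is said only for differences above 1.0 kcal/mol; neither the kind of energy nor the medium changes: each number is an electronic reaction energy in the gas phase.

For the reaction energy at B3LYP-D3(BJ)/def2-SVP the calculation returns 4.4 kcal/mol for the cyclopropyl member and 14.8 kcal/mol for the methoxy member; the two differ by 10.4 kcal/mol, with the cyclopropyl member the lower.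

The cyclopropyl member's reaction energy at ωB97M-V/def2-TZVP amounts to 3.7 kcal/mol, the methoxy member's to 14.1 kcal/mol: a difference of 10.4 kcal/mol, and the cyclopropyl member lies lower.

Subtracting the cyclopropyl member's reaction energy from the methoxy member's gives the energy of a formal exchange: the methoxy member's reaction forwards, the cyclopropyl member's backwards.

Between B3LYP-D3(BJ)/def2-SVP and ωB97M-V/def2-TZVP the shifts in reaction energy are -0.7 kcal/mol for the cyclopropyl member, -0.7 kcal/mol for the methoxy member; the difference is +10.4 kcal/mol both times: unchanged to the tenth.

For 132 pairs from 107 reactions of the class, this change of level shifts a reaction energy by 0.9 kcal/mol and the difference within a pair by 0.9 kcal/mol, median sizes; in eight pairs out of ten the difference changes by at most 1.6 kcal/mol; ranking is possible at B3LYP-D3(BJ)/def2-SVP for 112 pairs: at ωB97M-V/def2-TZVP the ranking comes out the same in 106, opposite in none, too close to call in 6; that count includes this pair.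

On a further pair from this class, estimate the difference at ωB97M-V/def2-TZVP by the one at B3LYP-D3(BJ)/def2-SVP; eight times out of ten the two lie within 1.6 kcal/mol; in 106 of the 112 ranked pairs the lower member stays the same; in this class one reaction energy alone shifts no more than a difference changes: 0.9 kcal/mol against 0.9 kcal/mol in the median; the accuracy of either level is not what these counts test.

The rule holds exactly here: the difference is the same to the tenth at both settings; the ranking is the same both times: the cyclopropyl member lies lower at B3LYP-D3(BJ)/def2-SVP and at ωB97M-V/def2-TZVP.

How often such an estimate holds was counted on some computed cases of the class; for further cases it may hold less often.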